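How high is the barrier for this ring to fall apart, and how much does that number depend on the level of theory?

Start with the bonds, and take your time over them. In `Fc1ccc(-c2ccc([C:8]3=[CH:1][C:7](=[O:6])[C:9](=[O:5])[O:4]3)cc2)cc1>>Fc1ccc(-c2ccc([C:8]([CH:1]=[C:7]=[O:6])=[O:4])cc2)cc1.[C-:9]#[O+:5]` two bonds have to break, O4-C9 and C9-C7, and no new bond between separate atoms forms. The ring of the reactant holds five atoms: O4, C9, C7, C1 and C8. Cutting both bonds takes C9 out of that ring, and C9 leaves with O5 as carbon monoxide. The atoms that stay behind rearrange their bonding. O4-C8 rises to a double bond, C1-C8 drops to a single bond, and C7-C1 rises to a double bond, while in the departing carbon monoxide C9-O5 rises to a triple bond. The step drawn here, read from left to right, is a loss of carbon monoxide from a furan-2,3-dione to an alpha-oxoketene.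

The saddle point and the minima on both sides were optimised at B3LYP-D3(BJ)/def2-SVP, and every other level is a single point on those geometries. Two questions are open now. How high is the saddle point at the geometry's own level? And how far does that number differ from level to level on those same geometries?

For the energies, what follows is electronic energy at B3LYP-D3(BJ)/def2-SVP in the gas phase wherever nothing else is named, with each barrier counted from the reactant at its lowest located minimum. For the opening of this ring, on the geometries optimised at B3LYP-D3(BJ)/def2-SVP, the saddle point's and those of the minima on both sides, the barrier in electronic energy above the reactant at its lowest located minimum in the gas phase comes to 28.7 kcal/mol at B3LYP-D3(BJ)/def2-SVP, 28.5 kcal/mol at M06-2X/6-311+G(d,p), 35.0 kcal/mol at PBE0-D3(BJ)/def2-SVP, 32.8 kcal/mol at PBE0-D3(BJ)/def2-TZVP, 33.1 kcal/mol at ωB97X-D/def2-SVP and 30.2 kcal/mol at ωB97X-D/def2-TZVP.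

Now the other end of the step: how do the separate products `O=C=CC(=O)c1ccc(-c2ccc(F)cc2)cc1` and `[C-]#[O+]` stand against `O=C1C=C(c2ccc(-c3ccc(F)cc3)cc2)OC1=O`? The calculation arrives at a 22.7 kcal/mol reaction energy in electronic energy between the separate, relaxed molecules of the two sides at B3LYP-D3(BJ)/def2-SVP in the gas phase. The next entry carries a 14.1 kcal/mol reaction energy in electronic energy between the separate, relaxed molecules of the two sides at M06-2X/6-311+G(d,p)//B3LYP-D3(BJ)/def2-SVP in the gas phase. The following pair of entries brings a 30.5 kcal/mol reaction energy in electronic energy between the separate, relaxed molecules of the two sides at PBE0-D3(BJ)/def2-SVP//B3LYP-D3(BJ)/def2-SVP in the gas phase and a 25.7 kcal/mol reaction energy in electronic energy between the separate, relaxed molecules of the two sides at PBE0-D3(BJ)/def2-TZVP//B3LYP-D3(BJ)/def2-SVP in the gas phase. The closing pair brings a 22.6 kcal/mol reaction energy in electronic energy between the separate, relaxed molecules of the two sides at ωB97X-D/def2-SVP//B3LYP-D3(BJ)/def2-SVP in the gas phase and a 16.8 kcal/mol reaction energy in electronic energy between the separate, relaxed molecules of the two sides at ωB97X-D/def2-TZVP//B3LYP-D3(BJ)/def2-SVP in the gas phase.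

Return to the barrier and hold each single point beside the geometry's own level, keeping the same order. We begin with the entry that stands alone. Set against B3LYP-D3(BJ)/def2-SVP, M06-2X/6-311+G(d,p)//B3LYP-D3(BJ)/def2-SVP moves the barrier, counted from the reactant at its lowest located minimum, by 0.2 kcal/mol, which counts as about the same, both in electronic energy in the gas phase. Then come two entries that share a name and differ in basis set. Set against B3LYP-D3(BJ)/def2-SVP, PBE0-D3(BJ)/def2-SVP//B3LYP-D3(BJ)/def2-SVP raises the barrier, counted from the reactant at its lowest located minimum, by 6.3 kcal/mol, both in electronic energy in the gas phase. With the second basis set, set against B3LYP-D3(BJ)/def2-SVP, PBE0-D3(BJ)/def2-TZVP//B3LYP-D3(BJ)/def2-SVP raises the barrier, counted from the reactant at its lowest located minimum, by 4.1 kcal/mol, both in electronic energy in the gas phase. The remaining two entries are built the same way. Set against B3LYP-D3(BJ)/def2-SVP, ωB97X-D/def2-SVP//B3LYP-D3(BJ)/def2-SVP raises the barrier, counted from the reactant at its lowest located minimum, by 4.4 kcal/mol, both in electronic energy in the gas phase. With the second basis set again, set against B3LYP-D3(BJ)/def2-SVP, ωB97X-D/def2-TZVP//B3LYP-D3(BJ)/def2-SVP raises the barrier, counted from the reactant at its lowest located minimum, by 1.5 kcal/mol, both in electronic energy in the gas phase.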